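Bonds to make and break in `C[N:6]([N:7]=[C:9]=O)[CH:4]=O>>C[N:6]1[C:9](=O)[N:7]1[CH:4]=O`: N6-C9 and C4-N7 form, N6-C4 breaks, and N7-C9 drops to a single bond. Steps of two public data sets, computed anew, with the same pattern of forming, breaking and order-changing bonds between the same elements make up its class.

The reactant, `C[N:6]([CH:4]=O)[N:7]=[C:9]=O`, is an open chain with no ring and no formal charge. N6 carries three groups: a methyl group, the formyl group through C4, and N7, joined to it by a single nitrogen-nitrogen bond. N6 is the nitrogen of a formamide unit, with N6-C4 as its amide bond. C4 carries its hydrogen and a doubly bonded oxygen, and both stay on it. N7 has two neighbours, N6 and C9. C9 is the middle carbon of an isocyanate group, doubly bonded to N7 on one side and to its oxygen on the other. That carbon-oxygen double bond stands unchanged on both sides of the arrow, and the methyl group stays on N6.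

The formyl group leaves N6 and ends up on the neighbouring N7, in the same step in which N6 attaches to C9. The four reacting atoms are N6, N7, C4 and C9, and at the saddle point they form a ring of four atoms.

The product, `C[N:6]1[C:9](=O)[N:7]1[CH:4]=O`, has a ring of three atoms as its new feature: N6, N7 and C9, with the nitrogen-nitrogen bond as one side and C9 as a ring carbonyl carbon. N6 now bears the methyl group, and N7 bears the formyl group.

Barriers from the minimum at the reactant end of the path, in electronic energy, in the gas phase, on geometries optimised at B3LYP-D3(BJ)/def2-SVP. This step's barrier is 63.2 kcal/mol at B3LYP/def2-SVP and 63.0 kcal/mol at B3LYP-D3(BJ)/def2-SVP: it moves by -0.2 kcal/mol. Among the 101 steps of its class computed alike the median move is -0.6 kcal/mol; between -1.7 kcal/mol and +0.2 kcal/mol lie eight of ten: this step lies inside that span. The barrier at B3LYP/def2-SVP with the class's median added came within 1.1 kcal/mol of the barrier at B3LYP-D3(BJ)/def2-SVP in eight of ten or more of these steps: allow for as much on a next step of the class. This step's own sum, 62.6 kcal/mol, misses its barrier at B3LYP-D3(BJ)/def2-SVP by 0.4 kcal/mol: within the allowance; without the median added the miss is 0.2 kcal/mol; this step is itself among the 101 steps counted.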